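The bonds we have to account for stand in this drawing: `C[C:3](C)=[C:9]=O.CC(C)C=[C:1]=[O:2]>>CC(C)/C=[C:1]1/[C:3](C)(C)[C:9](=O)[O:2]1`. Let us walk through it slowly. C3, the carbon with the two methyl groups, has to meet C1, the central carbon of the other molecule, and C3-C1 forms. O2, the oxygen on C1, has to reach C9, the central carbon of the partner, and C9-O2 forms. In the same step C3-C9 drops to a single bond, and C1-O2 drops to a single bond. C1 keeps its double bond to the carbon that carries the isopropyl group, and C9 keeps its own oxygen as a carbonyl group. The product has a four-membered ring.

The step drawn here, read from left to right, is a [2+2] cycloaddition of two ketenes to a 4-alkylidene beta-lactone (the diketene type).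

Now the questions for the board. How high is the barrier of this step? Counted from where? If we keep the structures and change the method, how far does the number move? And what happens once the molecules are surrounded by a continuum?

Barriers are counted from the separated molecules; unless something else is named they are given in electronic energy, in the gas phase, at ωB97M-V/def2-TZVP//B3LYP-D3(BJ)/def2-SVP. On that footing the calculation assigns this step a barrier in electronic energy above the separated molecules at ωB97M-V/def2-TZVP//B3LYP-D3(BJ)/def2-SVP in the gas phase that comes to 16.3 kcal/mol.

Two molecules on their way to react offer a second starting point, and from there the computed step carries a barrier in electronic energy above the complex of the two partners at ωB97M-V/def2-TZVP//B3LYP-D3(BJ)/def2-SVP in the gas phase that comes to 19.5 kcal/mol. We can also ask how far apart the two starting points lie at the method that supplied the geometries. Counted from the complex of the two partners the barrier in electronic energy at B3LYP-D3(BJ)/def2-SVP in the gas phase is 4.5 kcal/mol higher than counted from the separated molecules. The depth of the complex is no sharp number here: in a double-zeta basis close partners borrow each other's basis functions, and that lowers both the complex and the transition state by a few kcal/mol against the separated molecules.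

Let us now return to the separated molecules as our start and hold every structure still, changing only the method used for the energies. Here are the values side by side: keeping the structures of the saddle point and of the minima on both sides as B3LYP-D3(BJ)/def2-SVP gave them, the barrier in electronic energy above the separated molecules in the gas phase is 15.5 kcal/mol at B3LYP-D3(BJ)/def2-SVP, 16.9 kcal/mol at ωB97X-D/6-311+G(d,p), 16.4 kcal/mol at ωB97X-D/def2-SVP, 18.1 kcal/mol at ωB97X-D/def2-TZVP and 16.3 kcal/mol at ωB97M-V/def2-TZVP.

We can read each entry as a shift as well, one at a time. Taking the first, in electronic energy in the gas phase, the change from B3LYP-D3(BJ)/def2-SVP to ωB97X-D/6-311+G(d,p)//B3LYP-D3(BJ)/def2-SVP raises the barrier, counted from the separated molecules, by 1.4 kcal/mol. Next, in electronic energy in the gas phase, the change from B3LYP-D3(BJ)/def2-SVP to ωB97X-D/def2-SVP//B3LYP-D3(BJ)/def2-SVP moves the barrier, counted from the separated molecules, by 0.9 kcal/mol, which counts as about the same. And then, in electronic energy in the gas phase, the change from B3LYP-D3(BJ)/def2-SVP to ωB97X-D/def2-TZVP//B3LYP-D3(BJ)/def2-SVP raises the barrier, counted from the separated molecules, by 2.6 kcal/mol.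

Last, we surround the molecules with a continuum, and we have two media and two models to go through. Going from the gas phase to a conductor-like polarizable continuum model of toluene at B3LYP-D3(BJ)/def2-SVP, in electronic energy, lowers the barrier, counted from the separated molecules, by 2.9 kcal/mol, and going from the gas phase to the SMD (solvation model based on density) continuum model of toluene at B3LYP-D3(BJ)/def2-SVP, in electronic energy, lowers the barrier, counted from the separated molecules, by 1.6 kcal/mol. Going from the gas phase to a conductor-like polarizable continuum model of acetonitrile at B3LYP-D3(BJ)/def2-SVP, in electronic energy, lowers the barrier, counted from the separated molecules, by 5.5 kcal/mol, and going from the gas phase to the SMD (solvation model based on density) continuum model of acetonitrile at B3LYP-D3(BJ)/def2-SVP, in electronic energy, lowers the barrier, counted from the separated molecules, by 5.1 kcal/mol.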